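`C[C:4](C)=[S+:1][O-:8].c1ccc(C[C:3]#[CH:9])nc1`

Two bonds have to be made, C4-C9 and O8-C3, and the drawing of the reaction says which atoms they join: `C[C:4](C)=[S+:1][O-:8].c1ccc(C[C:3]#[CH:9])nc1>>C[C:4]1(C)[S:1][O:8][C:3](Cc2ccccn2)=[CH:9]1`. The step drawn here, read from left to right, is a 1,3-dipolar cycloaddition of a sulfine (a thiocarbonyl oxide) to an alkyne. The sulfine `C[C:4](C)=[S+:1][O-:8]` has two methyl groups on C4, a double bond from C4 to S1, and O8 on S1, with a formal plus charge on S1 and a formal minus charge on O8. The alkyne `c1ccc(C[C:3]#[CH:9])nc1` has its triple bond between C3 and the terminal C9, and C3 carries a methylene group that leads to a pyridine ring. On the product side C4-C9 and O8-C3 close a ring of five atoms, `C[C:4]1(C)[CH:9]=[C:3](Cc2ccccn2)[O:8][S:1]1`. In that ring C4-S1 drops to a single bond, and C9-C3 stands as a double bond where the alkyne had a triple bond. S1 stays bonded to C4 and O8, so the sulfur atom sits in the ring between those two atoms. The pyridine ring and its methylene group stay on C3, and both methyl groups stay on C4.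

Read from the drawing alone, the open matters are the height of the climb, its place on the way and the sequence of the two new bonds. Now for the numbers. Barriers are counted from the complex of the two partners; unless something else is named they are given in electronic energy, in the gas phase, at B3LYP-D3(BJ)/def2-SVP. Alongside, by bond order is meant the Wiberg bond order in the IAO basis.

Follow the path from the sulfine and the alkyne toward the ring. Where does the transition state lie? The transition state comes at 33% of the stretch of the path in which the bonds change. The atoms to watch at that point are C4 and C9 on one side, O8 and C3 on the other. At 33% of the stretch of the path in which the bonds change the electronic energy at B3LYP-D3(BJ)/def2-SVP in the gas phase is 21.1 kcal/mol above the complex of the two partners, with C4-C9 at 2.13 Å (bond order 0.38), O8-C3 at 2.32 Å (0.24). The climb to this saddle point comes out as a barrier of 21.1 kcal/mol in electronic energy above the complex of the two partners at B3LYP-D3(BJ)/def2-SVP in the gas phase. Beside it stands a barrier of 28.4 kcal/mol in electronic energy above the complex of the two partners at ωB97M-V/def2-TZVP//B3LYP-D3(BJ)/def2-SVP in the gas phase.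

How far have the two forming bonds come at the saddle point? The two forming bonds have made 30% of their change in bond order at the transition state, on average: by that measure (under 40% early, over 60% late) it is early; where it lies on the way, in per cent of the stretch, is another measure. Do the two new bonds change together or one after the other? Along the path C4-C9 changes before O8-C3. C4-C9 is half changed at 40% of the stretch of the path in which the bonds change, and O8-C3 is half changed at 58% of that stretch. The path runs in one stage.

On the way from there, C4 and C9 are the pair to keep in view, then O8 and C3. At 97% of the stretch of the path in which the bonds change the electronic energy at B3LYP-D3(BJ)/def2-SVP in the gas phase is 37.6 kcal/mol below the complex of the two partners, with C4-C9 at 1.56 Å (bond order 0.97), O8-C3 at 1.49 Å (0.95). The point at 97% of that stretch is not the path's end: its energy stands 13.9 kcal/mol above the minimum at the product end of the path. The step has a reaction energy of -51.5 kcal/mol in electronic energy between the minima at the two ends of the path at B3LYP-D3(BJ)/def2-SVP in the gas phase. The def2-SVP basis is too small for the bonds of oxidised sulfur. B3LYP-D3(BJ)/def2-SVP puts this step's reaction energy too low: on the same geometries ωB97M-V/def2-TZVP gives -43.6 kcal/mol.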